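`O=c1o[cH:7][cH:4][c:9](-c2ccccc2)[cH:6]1.FC(F)(F)[C:8]#[CH:2]>>O=C1O[C@@H:7]2[CH:4]=[C:9](c3ccccc3)[C@H:6]1[C:8](C(F)(F)F)=[CH:2]2`

`O=c1o[cH:7][cH:4][c:9](-c2ccccc2)[cH:6]1.OC[C:8]#[CH:2]>>O=C1O[C@H:7]2[CH:4]=[C:9](c3ccccc3)[C@@H:6]1[C:8](CO)=[CH:2]2`

The pair shown is made of two reactions of a single class: from left to right as drawn, a Diels-Alder reaction of a 2-pyrone with an alkyne each time.

The trifluoromethyl member carries a trifluoromethyl group on the alkyne where the hydroxymethyl member carries a hydroxymethyl group, and that is the one change between the two drawings, apart from the arbitrary handedness in which each product is drawn. On the left-hand side of each reaction stand two molecules: the same phenyl-substituted pyrone, and a terminal alkyne with C2 as its hydrogen-bearing end and C8 as the end that holds the group. On the right-hand side stands one molecule, a bicyclic lactone. That molecule holds a six-membered carbon ring, spanned by the ester group of the pyrone. Two bonds form, the same in both members: C6-C8 and C7-C2. No bond breaks: any two atoms joined on the left-hand side are still joined on the right-hand side. The drawn bond types do change. C6-C9 and C4-C7 each drop to a single bond. C9-C4 rises to a double bond. The triple bond C8-C2 is a double bond on the right-hand side. The changed group stands on C8 on both sides, directly on an atom whose bonds change. On the left-hand side that atom is one end of the triple bond; on the right-hand side it is a ring carbon that holds the new bond C6-C8 and the double bond to C2.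

Right-hand side less left-hand side, taken between the separate, relaxed molecules of the two sides: that is either member's reaction energy; the four reaction energies are electronic energies, computed at B3LYP-D3(BJ)/def2-SVP; lower means more negative or less positive, and a lower member is named only where the two differ by more than 1.0 kcal/mol; the structures of reactants and products were optimised once, in the gas phase, and both media use them.

Taken in the gas phase, the reaction energy is -45.3 kcal/mol in the trifluoromethyl member's case and -42.6 kcal/mol in the hydroxymethyl member's, so that the trifluoromethyl member lies 2.7 kcal/mol lower.

The trifluoromethyl member's reaction energy in a conductor-like polarizable continuum model of toluene amounts to -44.5 kcal/mol, the hydroxymethyl member's to -41.3 kcal/mol: a difference of 3.2 kcal/mol, and the trifluoromethyl member lies lower.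

Subtracting the trifluoromethyl member's reaction energy from the hydroxymethyl member's gives the energy of a formal exchange: the hydroxymethyl member's reaction forwards, the trifluoromethyl member's backwards.

On going from the gas phase to the conductor-like model of toluene the reaction energy of the trifluoromethyl member shifts by +0.8 kcal/mol, the one of the hydroxymethyl member by +1.3 kcal/mol; with its sign, the difference is +2.7 kcal/mol before and +3.2 kcal/mol after the change, 0.5 kcal/mol apart.

For this class the count runs over 533 pairs, which draw on 315 reactions: the median sizes are 1.1 kcal/mol for the shift of a reaction energy and 0.3 kcal/mol for the change of a difference; in eight pairs out of ten the change stays at 0.5 kcal/mol or less; a lower member is named in the gas phase in 414 pairs; in the conductor-like model of toluene that member stays lower in 395, gives way in none, and the call is too close in 19; this pair is part of that count.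

On a further pair from this class, the difference in the gas phase serves as the estimate in the conductor-like model of toluene, to within 0.5 kcal/mol eight times out of ten; of the 414 ranked pairs the ranking survives in 395; for a single reaction energy the median shift is 1.1 kcal/mol, two times the difference's 0.3 kcal/mol or more; agreement between the two settings is counted; the accuracy of the continuum model is a separate matter.

The rule, applied to this pair, misses by 0.5 kcal/mol, within the 0.5 kcal/mol allowed; and the trifluoromethyl member keeps the lower reaction energy from the gas phase to the conductor-like model of toluene.

How often such an estimate holds was counted on some computed cases of the class; for further cases it may hold less often.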